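Which groups sit on and next to the reacting atoms can be read off the reaction as drawn: `Fc1cc(F)cc([C@:5]23[CH:7]=[CH:8][C@H:4]([CH:11]=[CH:9]2)[CH2:10][CH2:3]3)c1>>Fc1cc(F)cc(-[c:5]2[cH:7][cH:8][cH:4][cH:11][cH:9]2)c1.[CH2:10]=[CH2:3]`.

As drawn, from left to right, this step is a retro-Diels-Alder loss of an alkene from a bicyclooctadiene to an arene.

What does the reactant look like? It has two bridgehead carbons, C5 and C4, joined by three bridges of two carbons each. In two bridges, C7-C8 and C11-C9, the carbons are drawn with a double bond. In the third, C10-C3, they are drawn with a single bond.

What does each of these carbons carry? C5 bears a difluorophenyl group, whose two fluorine atoms stand meta to the bond to C5. C4 bears one hydrogen. C3 and C10 are methylene carbons, C3 bonded to C5 and C10 bonded to C4. C7, C8, C9 and C11 bear one hydrogen each.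

Which bonds break? Two bonds break, C5-C3 and C4-C10, and each joins a bridgehead to a methylene carbon. The C3 and C10 pair leaves as ethene, and C10-C3 rises to a double bond.

What becomes of the remaining carbons? C5, C7, C8, C4, C11 and C9 form a six-membered ring in the reactant, and in the product, a difluorobiphenyl, they form a benzene ring. C5-C7, C5-C9, C8-C4 and C4-C11 are drawn single in the reactant and gain double-bond character.

Every barrier is taken from the reactant at its lowest located minimum; the geometries are those optimised in the gas phase, and a solvent model enters by single-point energies on them; one level serves throughout, B3LYP-D3(BJ)/def2-SVP, and the energies are electronic. For this step the calculation gives a barrier of 26.5 kcal/mol in the gas phase and of 26.1 kcal/mol in a conductor-like polarizable continuum model of toluene, and the shift is -0.4 kcal/mol.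

Across the 158 steps counted in this class, the shifts centre on a median of -0.4 kcal/mol, with eight of ten inside -0.6 kcal/mol to -0.1 kcal/mol; this step belongs to those counted and lies within that span. As for a further step of this class, its barrier in the gas phase less 0.4 kcal/mol stands for the one in the conductor-like model of toluene, in most cases within 0.3 kcal/mol, the span's greatest distance from the median; what the margin covers is the shift's spread among the counted steps, not a model's error; with 0.3 kcal/mol of margin on 0.4 kcal/mol, eight cases of ten share the sign of the shift, while its size runs from -0.6 kcal/mol to -0.1 kcal/mol. For the step at hand, 26.5 kcal/mol less 0.4 kcal/mol gives 26.1 kcal/mol, the very value computed in the conductor-like model of toluene, to the tenth; with nothing taken off the gap would be 0.4 kcal/mol.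

How often such an estimate holds was counted on some computed cases of the class; for further cases it may hold less often.

B3LYP-D3(BJ)/def2-SVP puts this step's gas-phase barrier too low: on the same geometries ωB97M-V/def2-TZVP gives 34.1 kcal/mol.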